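Take the reaction as you would draw it on the board: `C[C:5](=[CH2:4])[C:8](F)=[CH2:3].C/[N:1]=[CH:6]/C1OCCO1>>C[C:5]1=[C:8](F)[CH2:3][C@H:6](C2OCCO2)[N:1](C)[CH2:4]1`. Here C6, the imine carbon, carries the 1,3-dioxolan-2-yl ring, and N1 carries a methyl group. On the diene `[CH2:4]=[C:5](C)[C:8](=[CH2:3])F`, the fluorine sits on C8 and a methyl group on C5, while C3 and C4 are the two methylene ends. What must happen? C3-C6 forms, C4-N1 forms, and a ring of six atoms closes. In the drawn product, C8-C5 rises to a double bond and C6-N1, C3-C8 and C4-C5 drop to single bonds.

Now the one change. You replace the 1,3-dioxolan-2-yl ring on C6 with an ethyl group, and the imine `C/[N:1]=[CH:6]/C1OCCO1` becomes `CC/[CH:6]=[N:1]/C`. That group sits directly on C6, an atom that gains a bond.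

What would you expect from the structures alone? The forecaster reasoned that the two oxygens of the ring should pull electron density out of the imine by induction. It argued that this would make C6 more electrophilic and lower the imine's empty orbital. Ethyl was expected to do the opposite, as a weak donor. The forecaster concluded that the 1,3-dioxolan-2-yl member would have the lower barrier. It judged that the gap would come from an inductive effect and from no conjugative one.

Energies are given in electronic energy at ωB97M-V/def2-TZVP//B3LYP-D3(BJ)/def2-SVP in the gas phase and a barrier is counted from the separated molecules, unless something else is named. The blind forecast that the 1,3-dioxolan-2-yl member would have the lower barrier holds: the barrier in electronic energy above the separated molecules at ωB97M-V/def2-TZVP//B3LYP-D3(BJ)/def2-SVP in the gas phase for the 1,3-dioxolan-2-yl member, 21.7 kcal/mol, is lower than that for the ethyl member, 25.1 kcal/mol. On the size of the gap, the blind forecast of 1.5 kcal/mol for the gap by which the 1,3-dioxolan-2-yl member would lie below the other, both barriers taken in electronic energy above the separated molecules at ωB97M-V/def2-TZVP//B3LYP-D3(BJ)/def2-SVP in the gas phase, came out 1.9 kcal/mol too small, which counts as a hit. In the calculation, the barrier in electronic energy above the separated molecules at ωB97M-V/def2-TZVP//B3LYP-D3(BJ)/def2-SVP in the gas phase of the 1,3-dioxolan-2-yl member lies 3.4 kcal/mol below that of the ethyl member.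

What do you find at the two transition states? Start with C3-C6, the bond that closes on the carbon you changed. The optimised structures show that C3-C6 at the transition state of the 1,3-dioxolan-2-yl member, 2.27 Å, is shorter than that bond at the transition state of the ethyl member, 2.40 Å. Then comes C4-N1, at the nitrogen end of the imine. C4-N1 at the transition state of the ethyl member, 1.94 Å, is shorter than that bond at the transition state of the 1,3-dioxolan-2-yl member, 2.04 Å.

How far have the two bonds come by then? The bond orders are of Wiberg's kind, in the IAO basis, at B3LYP-D3(BJ)/def2-SVP. The mean share of their change in bond order that the two forming bonds have made at the transition state of the ethyl member, 39%, and that at the transition state of the 1,3-dioxolan-2-yl member, 39%, are about the same. How evenly do they change? The synchronicity at the transition state of the 1,3-dioxolan-2-yl member, 0.91, is larger than that at the transition state of the ethyl member, 0.77. And inside the ethyl member? At the transition state of the ethyl member, C4-N1 is further along than C3-C6. Where on the path do the two saddle points stand? The transition state is early in both members.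

Where does the step end? The reaction energy in electronic energy between the separate, relaxed molecules of the two sides at ωB97M-V/def2-TZVP//B3LYP-D3(BJ)/def2-SVP in the gas phase for the ethyl member, -33.1 kcal/mol, is higher than that for the 1,3-dioxolan-2-yl member, -36.2 kcal/mol. And the barriers at the level that gave the geometries? The barrier in electronic energy above the separated molecules at B3LYP-D3(BJ)/def2-SVP in the gas phase for the ethyl member, 19.0 kcal/mol, is higher than that for the 1,3-dioxolan-2-yl member, 13.0 kcal/mol.

How does the C4-N1 distance at the transition state go with the barrier?

In this pair the lower barrier in electronic energy above the separated molecules at ωB97M-V/def2-TZVP//B3LYP-D3(BJ)/def2-SVP in the gas phase goes with the longer C4-N1 distance at the transition state.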